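In `c1ccc(C/[CH:1]=[CH:6]/[CH2:7][B:5]2OCCO2)cc1>>c1ccc(C[C@@H:1]([CH:6]=[CH2:7])[B:5]2OCCO2)cc1`, the bond B5-C1 has to form and the bond B5-C7 has to break. As drawn, from left to right, this step is a 1,3-borotropic shift of an allylboron compound. The reactant is a neutral open-chain alkene that carries a cyclic boronic ester at one end of a three-carbon chain. That chain runs C1, C6, C7. C7 is a methylene carbon, bonded to C6 and to B5. C6 bears one hydrogen and is joined by a double bond to C1; this double bond is drawn trans, with the benzyl group on C1 opposite C7 across it. C1 bears one hydrogen and the benzyl group, whose methylene carbon links C1 to an unsubstituted phenyl ring. B5 is three-coordinate as drawn: apart from C7 it bears two oxygen atoms, and these belong to a five-membered ring of boron, two oxygens and two methylene carbons, the ring of an ethylene glycol ester. That ring and the phenyl ring stand unchanged on both sides of the arrow. Along the carbon chain, C6-C1 drops to a single bond and C7-C6 rises to a double bond. In the product `[CH2:7]=[CH:6][C@H:1](Cc1ccccc1)[B:5]1OCCO1`, C7 is the terminal methylene of a vinyl group, and C1 is a tetrahedral carbon bearing hydrogen, the benzyl group, that vinyl group through C6, and B5: four different substituents, drawn with one defined configuration. Electronic energies in the gas phase, barriers from the reactant at its lowest located minimum; both levels on geometries from B3LYP-D3(BJ)/def2-SVP. Between B3LYP-D3(BJ)/def2-SVP and B3LYP-D3(BJ)/def2-TZVP this step's barrier moves by +2.3 kcal/mol: from 40.5 kcal/mol to 42.8 kcal/mol. Over 49 steps of the class, computed alike, that change has a median of +2.2 kcal/mol; its middle eight tenths run from +1.6 kcal/mol to +2.6 kcal/mol: this step lies inside that span. In eight of ten or more of these steps the class's median, added to the barrier at B3LYP-D3(BJ)/def2-SVP, gave the barrier at B3LYP-D3(BJ)/def2-TZVP to within 0.6 kcal/mol: on a next step of the class computed alike allow for that much. For this step too the sum came within the allowance: 42.7 kcal/mol, 0.1 kcal/mol from its barrier at B3LYP-D3(BJ)/def2-TZVP; with nothing added the two barriers lie 2.3 kcal/mol apart; this step is itself among the 49 steps counted.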